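Take the drawing of the reaction, `C[C@@]1(C=O)C[C@@H:6]2[CH:8]=[N:2][C@@:7]1(C)[N:4]=[N:3]2>>C[C@@]1(C=O)C[CH:6]=[CH:8][N:2]=[C:7]1C.[N:3]#[N:4]`, and look at what sits on the reacting atoms. C7 has no hydrogen: it carries a methyl group and is bonded to N2, to N4 and to a quaternary ring carbon. That quaternary carbon carries a second methyl group and a formyl group, and a methylene group completes its four bonds. The methylene group is bonded to C6, which carries one hydrogen and is also bonded to C8 and N3. C8 carries one hydrogen and has a double bond to N2. N3 and N4 are doubly bonded to each other and carry nothing else. C6 and C7 are thus the two bridgeheads of a cage, and three bridges of two atoms run between them: C8 with N2, N3 with N4, and the methylene group with the quaternary carbon. Any two of these bridges, with the bridgeheads, make a ring of six atoms.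

The pair N3 and N4 is held in the cage by one bond at each end, and the right side of the arrow shows it as a free molecule of nitrogen. C7-N4 breaks and N3-C6 breaks. In the same step C7-N2 rises to a double bond, C6-C8 rises to a double bond, C8-N2 drops to a single bond and N4-N3 rises to a triple bond. What stays behind is one ring of six atoms holding one nitrogen. The quaternary carbon, its methyl group, its formyl group and the methylene group keep the bonds they have in the reactant.

How high is the barrier for this step? Energies are electronic, at B3LYP-D3(BJ)/def2-SVP; the barrier is counted from the minimum at the reactant end of the path; each number in a solvent rests on single points at the gas-phase geometries and is set against the gas phase; 0.5 kcal/mol or less counts as about the same. In the calculation, this loss of nitrogen has a barrier of 6.9 kcal/mol in the gas phase. In acetonitrile the conductor-like model raises the barrier by 1.5 kcal/mol and SMD raises it by 2.0 kcal/mol. In toluene the conductor-like model raises the barrier by 0.9 kcal/mol and SMD raises it by 1.0 kcal/mol. Acetonitrile leaves the barrier 0.6 kcal/mol above where toluene leaves it, both in the conductor-like model. By charge is meant the IAO charge. The labelled atoms are the bridgeheads C6 and C7, the carbon C8 and the three nitrogens N2, N3 and N4, and at them C7-N4 and N3-C6 break, C7-N2 and C6-C8 rise to double bonds, N4-N3 rises to a triple bond and C8-N2 drops to a single bond. At the transition state the labelled atoms bear about as much charge, signs aside, as at the reactant end of the path. Take 100 steps computed alike whose labelled atoms bear about as much charge, signs aside, at the transition state: acetonitrile in the conductor-like model lowers the barrier in 51 of them, leaves it about the same in 33 and raises it in 16; this step is among the 16 with the higher barrier; in SMD acetonitrile raises this step's barrier.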